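`c1ccc(-c2cn[c:6]([N:4]=[N+:3]=[N-:7])[n:9]c2)cc1>>c1ccc(-c2cn[c:6]3[n:4][n:3][n:7][n:9]3c2)cc1`

`COC(=O)Oc1cn[c:6]([N:4]=[N+:3]=[N-:7])[n:9]c1>>COC(=O)Oc1cn[c:6]2[n:4][n:3][n:7][n:9]2c1`

One class holds both reactions shown: taken from left to right as drawn, either one is an azide-tetrazole ring closure.

Both reactions are built on the same core: a six-membered ring with two ring nitrogens, N9 and one unlabelled atom, and C6 between them. On the left-hand side of each reaction, C6 carries the azide group, an open chain of three nitrogens running N4, N3, N7, with N4 on C6, a formal plus charge on N3 and a formal minus charge on N7. The right-hand side of each reaction has a second ring, a five-membered tetrazole ring made up of C6, N4, N3, N7 and N9. It is fused to the six-membered ring through C6 and N9 and carries no formal charges. The new bond is N9-N7, which joins the end nitrogen of the chain to the ring nitrogen next to C6. As drawn, that is the one bond that forms, and none breaks. C6-N4 gains double-bond character in the new ring.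

The one group that changes is the ring substituent. In the phenyl member it is a phenyl group, bonded through a carbon atom; in the methoxycarbonyloxy member it is a methoxycarbonyloxy group, bonded through an oxygen atom. It stands on the same ring carbon in both members and on both sides of each reaction. That carbon is three ring bonds from C6 and two from N9, with an unsubstituted ring carbon between it and N9. The group therefore sits on none of the atoms whose bonds change and next to none of them.

The level B3LYP-D3(BJ)/def2-SVP and electronic energy are common to the four reaction energies; for both members the reaction energy is taken between the reactant and the product, each at its lowest located minimum, right-hand side less left-hand side; lower means more negative or less positive, and a lower member is named only where the two differ by more than 1.0 kcal/mol; the structures of reactants and products were optimised once, in the gas phase, and both media use them.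

The reaction energies in the gas phase are 6.1 kcal/mol (the phenyl member) and 6.1 kcal/mol (the methoxycarbonyloxy member): to the tenth the two values agree, too close to call.

In a conductor-like polarizable continuum model of acetonitrile, 0.0 kcal/mol is computed as the reaction energy of the phenyl member, 1.1 kcal/mol as that of the methoxycarbonyloxy member; the two differ by 1.1 kcal/mol, with the phenyl member the lower.

Run the methoxycarbonyloxy member's reaction forwards and the phenyl member's backwards, on paper: the energy of that exchange is the methoxycarbonyloxy member's reaction energy less the phenyl member's.

The shifts from the gas phase to the conductor-like model of acetonitrile are -6.1 kcal/mol (the phenyl member) and -5.0 kcal/mol (the methoxycarbonyloxy member); that takes the difference from 0.0 kcal/mol to +1.1 kcal/mol: a change of 1.1 kcal/mol.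

For this class the count runs over 217 pairs, which draw on 176 reactions: a reaction energy shifts by 5.8 kcal/mol in the median, a difference by 0.4 kcal/mol (sizes only); eight in ten differences change by 0.7 kcal/mol at most; a lower member is named in the gas phase in 57 pairs; in the conductor-like model of acetonitrile that member stays lower in 43, gives way in none, and the call is too close in 14; this pair was itself counted.

Given a further pair from this class, no correction is applied: the difference in the gas phase is taken over in the conductor-like model of acetonitrile, and eight times out of ten that misses by 0.7 kcal/mol or less; the lower member stays the lower in 43 of 57 pairs that can be ranked; the 0.4 kcal/mol of a difference compares with 5.8 kcal/mol for a reaction energy on its own: at least double; the counts compare one setting with the other and give no verdict on the continuum model.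

The rule, applied to this pair, misses by 1.1 kcal/mol, outside the 0.7 kcal/mol allowed; the call is too close in the gas phase; in the conductor-like model of acetonitrile the lower reaction energy belongs to the phenyl member.

How often such an estimate holds was counted on some computed cases of the class; for further cases it may hold less often.

With the geometries unchanged, a better level, ωB97M-V/def2-TZVP, gives gas-phase reaction energies of +0.7 kcal/mol for the phenyl member and +1.4 kcal/mol for the methoxycarbonyloxy member. In acetonitrile that makes -3.6 kcal/mol for the methoxycarbonyloxy member, which is downhill, not uphill.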